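`C[SiH:9](C)[C:3](c1ccc(Br)cc1)=[O:6]`

The carbonyl carbon C3 carries three groups as drawn: the doubly bonded oxygen O6, a para-bromophenyl ring and the silicon Si9. Si9 in turn bears two methyl groups and one hydrogen. The reaction as drawn is `C[SiH:9](C)[C:3](c1ccc(Br)cc1)=[O:6]>>C[SiH:9](C)[O:6][C:3]c1ccc(Br)cc1`. As drawn, from left to right, this step is a 1,2-shift of silicon from carbon to oxygen in an acylsilane. The Si9-O6 bond forms, the Si9-C3 bond breaks, and C3-O6 drops to a single bond. In the product C3 is bonded to two atoms only, the ring carbon and O6, and the ring with its bromine stays as it was.

From these structures one would expect the step to cost energy. The forecaster reasoned that the strong silicon-oxygen bond would partly offset the lost carbonyl pi bond. It reasoned that the new carbene should still leave the step uphill. It thought that the aryl ring and the oxygen lone pair would stabilise that carbene. The forecaster judged that the para bromine would change little. The forecaster pictured silicon bridging the carbon and the oxygen on the way across. It expected the barrier to lie above the product, since the old silicon-carbon bond would be partly broken before the new silicon-oxygen bond was complete.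

Two quantities now need numbers: the height of the barrier and the energy of the product. Unless the sentence names something else, read every energy as electronic energy at ωB97M-V/def2-TZVP on geometries from B3LYP-D3(BJ)/def2-SVP in the gas phase and every barrier as measured from the reactant at its lowest located minimum. The calculation gives a 29.2 kcal/mol barrier at ωB97M-V/def2-TZVP//B3LYP-D3(BJ)/def2-SVP in the gas phase, in electronic energy, above the reactant at its lowest located minimum. Concerning the height of this saddle point, the blind forecast of 30.0 kcal/mol for the barrier in electronic energy above the reactant at its lowest located minimum at ωB97M-V/def2-TZVP//B3LYP-D3(BJ)/def2-SVP in the gas phase came out 0.8 kcal/mol too high, which counts as a hit.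

Other levels can be read on the same structures. The barrier in electronic energy above the reactant at its lowest located minimum in the gas phase, always with the saddle point and the minima on both sides as optimised at B3LYP-D3(BJ)/def2-SVP, comes to 36.0 kcal/mol at B3LYP-D3(BJ)/def2-SVP, 32.5 kcal/mol at B3LYP-D3(BJ)/def2-TZVP, 31.6 kcal/mol at M06-2X/6-31G(d), 36.0 kcal/mol at ωB97X-D/def2-SVP and 29.2 kcal/mol at ωB97M-V/def2-TZVP. Going from B3LYP-D3(BJ)/def2-SVP to B3LYP-D3(BJ)/def2-TZVP//B3LYP-D3(BJ)/def2-SVP, in electronic energy in the gas phase, lowers the barrier, counted from the reactant at its lowest located minimum, by 3.5 kcal/mol. In the same comparison, going from B3LYP-D3(BJ)/def2-SVP to M06-2X/6-31G(d)//B3LYP-D3(BJ)/def2-SVP, in electronic energy in the gas phase, lowers the barrier, counted from the reactant at its lowest located minimum, by 4.4 kcal/mol. For the remaining functional on the small basis set, going from B3LYP-D3(BJ)/def2-SVP to ωB97X-D/def2-SVP//B3LYP-D3(BJ)/def2-SVP, in electronic energy in the gas phase, moves the barrier, counted from the reactant at its lowest located minimum, by 0.0 kcal/mol: the two values count as about the same.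

Continuum media come last. The barrier, counted from the reactant at its lowest located minimum, rises by 1.3 kcal/mol on the way from the gas phase into a conductor-like polarizable continuum model of acetonitrile, at B3LYP-D3(BJ)/def2-SVP, in electronic energy. With the second model of that solvent, the barrier, counted from the reactant at its lowest located minimum, moves by 0.9 kcal/mol on the way from the gas phase into the SMD (solvation model based on density) continuum model of acetonitrile, at B3LYP-D3(BJ)/def2-SVP, in electronic energy: the two values count as about the same. Turning to the other solvent, the barrier, counted from the reactant at its lowest located minimum, moves by 0.7 kcal/mol on the way from the gas phase into a conductor-like polarizable continuum model of toluene, at B3LYP-D3(BJ)/def2-SVP, in electronic energy: the two values count as about the same. Finally, the barrier, counted from the reactant at its lowest located minimum, moves by 0.5 kcal/mol on the way from the gas phase into the SMD (solvation model based on density) continuum model of toluene, at B3LYP-D3(BJ)/def2-SVP, in electronic energy: the two values count as about the same.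

The step costs a 23.7 kcal/mol reaction energy at ωB97M-V/def2-TZVP//B3LYP-D3(BJ)/def2-SVP in the gas phase, in electronic energy, between the minima at the two ends of the path. It also has a 23.8 kcal/mol reaction energy at ωB97M-V/def2-TZVP//B3LYP-D3(BJ)/def2-SVP in the gas phase, in electronic energy, between the reactant and the product, each at its lowest located minimum. The path shows a 30.3 kcal/mol reaction energy at B3LYP-D3(BJ)/def2-SVP in the gas phase, in electronic energy, between the minima at the two ends of the path. The blind forecast of 17.0 kcal/mol for the reaction energy in electronic energy between the reactant and the product, each at its lowest located minimum at ωB97M-V/def2-TZVP//B3LYP-D3(BJ)/def2-SVP in the gas phase came out 6.8 kcal/mol too low.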